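Start with the groups on the reacting atoms, as you see them drawn here: `C[S@@:2](=[O:8])[S:5][CH2:7]C1CCCC1>>C[S:2][OH:8].C1CCC([CH:7]=[S:5])C1`.

The step drawn here, read from left to right, is a syn elimination of a thiosulfinate over five centres, giving a thiocarbonyl compound and a sulfenic acid.

What sits at S2? The drawing marks it as a stereocentre, and it carries a methyl group, a double bond to O8 and a single bond to S5. And at the other end? S5 is joined to C7, a methylene carbon that carries H7, a second hydrogen and a cyclopentyl group. Which bonds change? H7-C7 breaks and H7 passes to O8, where the new bond H7-O8 forms. S5-S2 breaks, and that parts the reactant into two molecules. C7-S5 rises to a double bond, and S2-O8 drops to a single bond. What do you have on the right? One molecule is the sulfenic acid, with S2 between the methyl group and O8, and with the former H7 on O8. The other is the thiocarbonyl compound, with the cyclopentyl group and one hydrogen on C7. At the saddle point, H7, C7, S5, S2 and O8 form a ring of five atoms.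

Every barrier is taken from the reactant at its lowest located minimum; barriers are told in electronic energy, at B3LYP-D3(BJ)/def2-SVP; a solvent model enters by single points alone, on the geometries optimised in the gas phase. The barrier of this step is 16.7 kcal/mol in the gas phase, 17.6 kcal/mol in a conductor-like polarizable continuum model of acetonitrile: the change of medium shifts the barrier by +0.9 kcal/mol. In the class as counted, 89 steps, the median shift of the barrier is +0.9 kcal/mol; eight of ten lie between +0.1 kcal/mol and +1.5 kcal/mol; this step is one of the counted; it lies within that span. When a further step of the class is taken up, the estimate of the barrier in the conductor-like model of acetonitrile is the value in the gas phase plus 0.9 kcal/mol; the margin on that is 0.8 kcal/mol, the span's greatest distance from the median; that margin is on the change of medium alone; the margin of this class is larger than half of its median shift (0.8 kcal/mol against 0.9 kcal/mol): in eight of ten counted steps the barrier shifts the same way, by +0.1 kcal/mol at one end and +1.5 kcal/mol at the other. For the step at hand, 16.7 kcal/mol plus 0.9 kcal/mol gives 17.6 kcal/mol, the very value computed in the conductor-like model of acetonitrile, to the tenth; the barrier in the gas phase, left as it is, lies 0.9 kcal/mol from the value computed in the conductor-like model of acetonitrile. The def2-SVP basis is too small for the bonds of oxidised sulfur. With the geometries unchanged, a better level, ωB97M-V/def2-TZVP, gives this step a gas-phase barrier of 26.9 kcal/mol.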